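For the step `C/[CH:9]=[CH:1]\[CH2:2][SiH3:4]>>C[C@@H:9]([CH:1]=[CH2:2])[SiH3:4]`, what is the barrier in two kinds of calculation on one set of geometries, where does the difference stand among steps of the same class, and what allowance belongs to a next step of that class?

The step drawn here, read from left to right, is a 1,3-silyl shift of an allylsilane.

The bond to be made is Si4-C9, and the bond to be broken is Si4-C2. Both bonds belong to the silicon atom Si4, which carries three hydrogens in each structure and no other substituent. Two further bonds change in the carbon chain: C2-C1 rises to a double bond, and C1-C9 drops to a single bond.

The reactant is an open chain of four carbons with a silyl group at one end, and it contains no ring. C2 is a methylene carbon bonded to Si4 and C1. C1 bears one hydrogen and is joined to C9 by the double bond. C9 bears one hydrogen and the methyl group. The double bond is drawn cis, with the methyl group and C2 on the same side of it. The two ends of the reacting allyl unit therefore differ as drawn: C2 has two hydrogens, and C9 has one hydrogen and the methyl group. Neither the reactant nor the product bears a formal charge, and the two structures are isomers.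

What is new in the product is the Si4-C9 bond and a terminal double bond between C1 and C2, with C2 as a methylene end. C9 now bears Si4, the methyl group, C1 and one hydrogen. These four substituents are all different, so C9 is a stereocentre, and it is drawn with one defined configuration.

The geometries come from B3LYP-D3(BJ)/def2-SVP; the barriers, electronic energies in the gas phase, count from the reactant at its lowest located minimum.

This step's barrier reads 52.9 kcal/mol at B3LYP/def2-SVP and 51.8 kcal/mol at B3LYP-D3(BJ)/def2-SVP, a move by -1.1 kcal/mol.

In its class, 138 steps computed alike, the same change comes to -1.6 kcal/mol in the median and to between -2.6 kcal/mol and -0.4 kcal/mol in eight of ten: this step lies inside that span.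

What to allow for on a next step of this class computed alike: 1.2 kcal/mol around the barrier at B3LYP/def2-SVP with the class's median added, as in eight of ten or more of these steps.

This step's own sum, 51.3 kcal/mol, misses its barrier at B3LYP-D3(BJ)/def2-SVP by 0.5 kcal/mol: within the allowance; with nothing added the two barriers lie 1.1 kcal/mol apart; this step is one of the 138 steps counted.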